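`FC(F)[C:2]#[N+:7][S-:6].C/[N:1]=[CH:5]/CC(F)(F)F`

You have two bonds to make in this reaction, C2-C5 and S6-N1: `FC(F)[C:2]#[N+:7][S-:6].C/[N:1]=[CH:5]/CC(F)(F)F>>C[N:1]1[S:6][N:7]=[C:2](C(F)F)[C@H:5]1CC(F)(F)F`. The step drawn here, read from left to right, is a 1,3-dipolar cycloaddition of a nitrile sulfide to an imine. This way round is computed here as a rival to the other one; whether partners of these two kinds take it in an experiment is not said here.

Take the partners one at a time, and keep the drawing in front of you. One partner is `FC(F)[C:2]#[N+:7][S-:6]`. Its chain of three atoms runs from C2 through N7 to S6. C2 carries the difluoromethyl group, N7 carries the formal positive charge and S6 the formal negative charge. C2-N7 is drawn as a triple bond here. The other partner is `C/[N:1]=[CH:5]/CC(F)(F)F`. Here a methyl group stands on N1, while C5 carries one hydrogen and the trifluoroethyl group. C5-N1 is drawn as a double bond.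

Now read across the arrow. C2 is joined to C5 and S6 to N1, so a ring closes. What you get is `C[N:1]1[S:6][N:7]=[C:2](C(F)F)[C@H:5]1CC(F)(F)F`, a five-membered ring. The nitrile sulfide brings C2, N7 and S6 into the ring, and the imine brings N1 and C5. No bond is drawn as breaking outright. C2-N7 is now drawn double, and C5-N1 drops to a single bond. The difluoromethyl group stays on C2, and the trifluoroethyl group stays on C5. The methyl group stays on N1.

You need the ground rules for the numbers now. Barriers are counted from the complex of the two partners; unless something else is named they are given in electronic energy, in the gas phase, at B3LYP-D3(BJ)/def2-SVP. The charges are IAO charges and the bond orders are of Wiberg's kind, in the IAO basis.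

Keep your eye on C2 and C5 on one side, and on S6 and N1 on the other. At 25% of the stretch of the path in which the bonds change the electronic energy at B3LYP-D3(BJ)/def2-SVP in the gas phase is 11.8 kcal/mol above the complex of the two partners, with C2-C5 at 2.28 Å (bond order 0.19), S6-N1 at 2.71 Å (0.15).

Where does the transition state lie? The transition state lies at 36% of the stretch of the path in which the bonds change. How high is the barrier there? The climb comes out as a 12.9 kcal/mol barrier in electronic energy above the complex of the two partners at B3LYP-D3(BJ)/def2-SVP in the gas phase. Beside it stands a 15.8 kcal/mol barrier in electronic energy above the complex of the two partners at ωB97M-V/def2-TZVP//B3LYP-D3(BJ)/def2-SVP in the gas phase. How far have the bond changes come at the transition state? Judged by how far the bond changes have come at the transition state, 31% on average (under 40% early, over 60% late), the transition state is early; the per cent of the stretch says where it lies on the way, which is another measure. The path has a single stage.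

Now turn back to C2-C5 and S6-N1. At 76% of the stretch of the path in which the bonds change the electronic energy at B3LYP-D3(BJ)/def2-SVP in the gas phase is 6.8 kcal/mol below the complex of the two partners, with C2-C5 at 1.59 Å (bond order 0.90), S6-N1 at 2.29 Å (0.73). At 76% of that stretch the path is not yet at its end: the energy there lies 23.6 kcal/mol above the minimum at the product end of the path. The calculation gives a reaction energy in electronic energy between the minima at the two ends of the path at B3LYP-D3(BJ)/def2-SVP in the gas phase that comes to -30.4 kcal/mol. With the geometries unchanged, a better level, ωB97M-V/def2-TZVP, gives this step a reaction energy of -42.4 kcal/mol.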